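Student: How high is the barrier for splitting `CCC[CH:7]1[CH2:2][O:6][CH2:4]1` into `C=CCCC` and `C=O`, and what does the saddle point look like?

The forecaster thought at once of a four-membered ring that should come apart unevenly. It reasoned that one ring bond would be almost gone at the transition state, while the other would be only moderately stretched. The forecaster then weighed the two candidates. It reasoned that a stretched C7-C2 would leave a carbon centre at C7 supported by the propyl group, and that C2 would be helped by the lone pairs of the neighbouring oxygen. The forecaster judged that a stretched O6-C4 would instead leave an oxygen-centred site and a primary carbon, which it thought the poorer pair. It also thought that the polar carbon-oxygen bond might be the one stretched furthest in a treatment of this kind. The forecaster concluded all the same that C7-C2 should be the long one and O6-C4 the short one. On the barrier, the forecaster argued that a formally forbidden fragmentation of a small ring would be costly. With one bond largely gone and the other partly stretched, it expected a central transition state.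

Before the numbers, let me fix the labels, which you can read off the drawn reaction `CCC[CH:7]1[CH2:2][O:6][CH2:4]1>>CCC[CH:7]=[CH2:4].[O:6]=[CH2:2]`. The reactant holds a ring of four atoms: C7, C2, O6 and C4, with the propyl chain on C7. Between reactant and product, C7-C2 breaks and O6-C4 breaks. C7-C4 rises to a double bond in the alkene, and C2-O6 rises to a double bond in the carbonyl product. At the transition state the reacting atoms form a ring of four atoms.

The energies at ωB97X-D3/def2-TZVP are enthalpies in the gas phase, each side as the set optimised it, the molecules of a side together as one complex: the energies and the saddle point come from the data set of Grambow, Pattanaik and Green, which checked that the motion of the imaginary mode fits the bonds that change and reports no path followed down from the saddle point. Ours, at B3LYP-D3(BJ)/def2-SVP on the set's geometries, are the bond orders (Wiberg, IAO basis), the IAO charges and any energy named at that level.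

Take the carbon-carbon ring bond to begin with. The optimised ring has a C7-C2 distance of 1.54 Å in the reactant, and beside it stands a C7-C2 distance of 1.88 Å at the transition state. On this length, the forecast of 2.15 Å for C7-C2 came out 0.27 Å too long.

Now the carbon-oxygen ring bond. Here the calculation finds an O6-C4 distance of 1.43 Å in the reactant and an O6-C4 distance of 2.04 Å at the transition state. The forecast of 1.75 Å for O6-C4 came out 0.29 Å too short.

The bond orders describe the same picture in another measure. For the two breaking bonds, the bond order of C7-C2 at the transition state, 0.46, is larger than that of O6-C4, 0.26. The two bonds that remain appear as C7-C4 with a bond order of 1.26 at the transition state and C2-O6 with a bond order of 1.23. The charges on the oxygen can be set side by side as well: the analysis assigns a charge of -0.42 e on O6 in the reactant and a charge of -0.62 e on O6 at the transition state. For C2 it assigns a charge of -0.03 e on C2 in the reactant and a charge of 0.13 e on C2 at the transition state.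

How far has each breaking bond come? Expressed as shares, C7-C2 has made 54% of its change in bond order, and O6-C4 has made 74% of its change in bond order. On average the two breaking bonds stand at 64% of their change in bond order. As to where the saddle point lies between the two sides: the blind forecast that the transition state would be central does not hold: this is a late transition state.

That leaves your question about the energies. The step has a 7.1 kcal/mol reaction energy. For the way back, the computed value is a reverse barrier above the products' complex that comes to 60.8 kcal/mol. In the forward direction the ring faces a barrier above the reactant that comes to 67.8 kcal/mol. Against that figure, the blind forecast of 65.0 kcal/mol for the barrier came out 2.8 kcal/mol too low.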